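What does the transition state of the step `CCOc1cn[c:7]([O:1]/[CH:8]=[N:2]/C)nc1>>CCOc1cn[c:7]([N:2](C)[CH:8]=[O:1])nc1` look like, and how high is its barrier?

The forecaster had the structures, the bonds that change, the level and the medium in front of it, and it had no number of the calculation. On the left of the drawing, C7 is a ring carbon between two ring nitrogens. C7 carries O1, O1 is bonded to C8, and C8 carries one hydrogen and a double bond to N2, which bears the methyl group. On the right, C7 carries N2, N2 bears the methyl group and C8, and C8 is a formyl carbon with a double bond to O1. So the C7-N2 bond forms and the C7-O1 bond breaks, while O1-C8 rises to a double bond and C8-N2 drops to a single bond.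

As drawn, from left to right, this step is a Chapman rearrangement.

From these structures the forecaster pictured N2 attacking C7 and O1 leaving it in one motion. It reasoned that the two ring nitrogens would make C7 strongly electrophilic, and it expected them to take up the negative charge on the ring as N2 came in. The forecaster expected the cyclic arrangement of C7, O1, C8 and N2 to force an awkward angle of attack, and it reasoned that this would cost energy even at an activated carbon. It guessed a figure for the barrier from that cost. The forecaster expected a strongly downhill reaction, and it reasoned that this would pull the transition state toward the reactant side. It argued that the arrangement needed at C7 would keep the two partial bonds comparably developed. The forecaster concluded that the transition state would be central. It expected both bonds to be stretched beyond normal bonds, with C7-N2 somewhat longer than C7-O1, and it guessed a figure for each.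

Now to the optimised structures. For the bond that breaks, the calculation has a C7-O1 distance of 1.38 Å at the reactant end of the path and a C7-O1 distance of 1.69 Å at the transition state. The forecast of 1.85 Å for C7-O1 is 0.16 Å longer than the calculated value. The bond that forms comes in at a C7-N2 distance of 1.81 Å. The forecast of 1.95 Å for C7-N2 is 0.14 Å longer than the calculated value and counts as a hit. The path closes with a C7-N2 distance of 1.41 Å at the product end of the path.

To say how far the bonds have come, the charges are IAO charges and the bond orders are of Wiberg's kind, in the IAO basis, at B3LYP-D3(BJ)/def2-SVP. The two bonds at C7 show a C7-N2 bond order of 0.50 at the transition state and a C7-O1 bond order of 0.55. The other two bonds in play show an O1-C8 bond order of 1.30 and a C8-N2 bond order of 1.60. The oxygen that leaves the ring carbon has -0.31 e on O1 at the reactant end of the path and -0.38 e on O1 at the transition state. The nitrogen has -0.32 e on N2 at the reactant end of the path and -0.21 e on N2 at the transition state.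

How far along the path do these changes sit? The path has a single stage, and along the path C7-N2 and C7-O1 change together. C7-N2 stands at 47% of its change in bond order at the transition state, and C7-O1 stands at 42% of its change in bond order. The two forming and breaking bonds have made 44% of their change in bond order on average. The blind forecast that the transition state would be central holds: this is a central transition state.

That leaves the energies. For these, unless the sentence names something else, read every energy as free energy (harmonic, 1 M) at PBE0-D3(BJ)/def2-TZVP on geometries from B3LYP-D3(BJ)/def2-SVP in the gas phase and every barrier as measured from the minimum at the reactant end of the path. The step as a whole comes to a -16.9 kcal/mol reaction energy at PBE0-D3(BJ)/def2-TZVP//B3LYP-D3(BJ)/def2-SVP in the gas phase, in free energy (harmonic, 1 M), between the minima at the two ends of the path. For the climb itself, keeping the structures of the saddle point and of the minima on both sides as B3LYP-D3(BJ)/def2-SVP gave them, the barrier in free energy (harmonic, 1 M) above the minimum at the reactant end of the path in the gas phase is 37.1 kcal/mol at B3LYP-D3(BJ)/def2-SVP, 37.6 kcal/mol at B3LYP-D3(BJ)/def2-TZVP, 41.2 kcal/mol at M06-2X/def2-TZVP, 38.0 kcal/mol at ωB97X-D/def2-SVP and 35.9 kcal/mol at PBE0-D3(BJ)/def2-TZVP. The blind forecast of 32.0 kcal/mol for the barrier in free energy (harmonic, 1 M) above the minimum at the reactant end of the path at PBE0-D3(BJ)/def2-TZVP//B3LYP-D3(BJ)/def2-SVP in the gas phase lies 3.9 kcal/mol under the calculated value.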